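On the left of `CS[C:1](=[S:8])[O:3][C:9]1([CH:5](C)C)CCC1>>CS[C:1]([SH:8])=[O:3].C[C:5](C)=[C:9]1CCC1`, C9 is a carbon of a four-membered ring, and it carries O3 and the carbon C5. C5 bears two methyl groups and H5. O3 joins C9 to C1, which also bears the double-bonded sulfur S8 and a methylthio group. Counting from S8 through C1, O3, C9 and C5, the chain of atoms ends at H5. On the right, the former H5 sits on S8 in one product, with O3 double-bonded to C1. In the second product, C5 is double-bonded to C9.

As drawn, from left to right, this step is a Chugaev elimination.

H5-S8 forms. H5-C5 breaks, and C9-O3 breaks. C5-C9 rises to a double bond, O3-C1 rises to a double bond, and C1-S8 drops to a single bond. The reacting atoms form a ring of six atoms at the transition state.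

From these structures the forecaster reasoned that the substitution at C5 and C9 should lower the barrier below that of unsubstituted cases. The forecaster reasoned that C9-O3 should begin to break first as the weaker and more polar bond. Positive character building at C9 would then make H5 on C5 acidic. The forecaster concluded that H5-C5 would change before H5-S8. It expected a central transition state with the heavy-atom bonds partly changed. A single stage with no intermediate was expected as well.

For the path itself, what follows is electronic energy at B3LYP-D3(BJ)/def2-SVP in the gas phase, with each barrier counted from the minimum at the reactant end of the path, wherever nothing else is named. Throughout, bond orders are Wiberg bond orders in the IAO basis.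

Where do H5-S8, H5-C5 and C9-O3 stand on the climb? The point at 26% of the stretch of the path in which the bonds change has an electronic energy at B3LYP-D3(BJ)/def2-SVP in the gas phase of 25.0 kcal/mol above the minimum at the reactant end of the path, with 2.08 Å for H5-S8 (bond order 0.09), 1.11 Å for H5-C5 (0.81), 1.79 Å for C9-O3 (0.59).

Where does the transition state lie? The transition state is reached at 57% of the stretch of the path in which the bonds change. The blind forecast that the transition state would be central holds: at the transition state the three forming and breaking bonds stand, on average, at 42% of their change in bond order; under 40% counts as early and over 60% as late, so it is central; the per cent of the stretch measures something else, the place on the way.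

How high is the climb? The calculation gives a 36.3 kcal/mol barrier in electronic energy above the minimum at the reactant end of the path at ωB97M-V/def2-TZVP//B3LYP-D3(BJ)/def2-SVP in the gas phase. The path itself has a 30.7 kcal/mol barrier in electronic energy above the minimum at the reactant end of the path at B3LYP-D3(BJ)/def2-SVP in the gas phase. The blind forecast of 30.0 kcal/mol for the barrier in electronic energy above the minimum at the reactant end of the path at B3LYP-D3(BJ)/def2-SVP in the gas phase came out 0.7 kcal/mol too low, which counts as a hit.

Do the bonds change together or one after the other? Along the path H5-C5 lags behind C9-O3. C9-O3 reaches half of its change at 38% of the stretch of the path in which the bonds change, H5-C5 reaches half of its change at 76% of that stretch and H5-S8 reaches half of its change at 77% of that stretch. For the pair of bonds on the hydrogen, the blind forecast that H5-C5 would change before H5-S8 along the path does not hold: along the path H5-C5 and H5-S8 change together. The forecast that the path would run in one stage holds: the path has a single stage.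

The bond to watch now is H5-S8: the point at 98% of the stretch of the path in which the bonds change has an electronic energy at B3LYP-D3(BJ)/def2-SVP in the gas phase of 17.2 kcal/mol above the minimum at the reactant end of the path, with 1.37 Å for H5-S8 (bond order 0.89), 1.97 Å for H5-C5 (0.06), 2.54 Å for C9-O3 (0.02). From the point at 98% of that stretch the energy has 10.5 kcal/mol yet to fall to the minimum at the product end of the path. The step has a reaction energy that comes to 6.7 kcal/mol in electronic energy between the minima at the two ends of the path at B3LYP-D3(BJ)/def2-SVP in the gas phase.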